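Start with what you can read off the structures in `COC(=O)C[N:5]=[N+:4]=[N-:7].S=[C:3]=[N:6]c1ccccc1>>COC(=O)C[n:5]1[n:4][n:7][n:6](-c2ccccc2)[c:3]1=S`. N5 is the azide nitrogen that carries a methylene group, and that methylene group is joined to the carbonyl carbon of a methyl ester. N4 is the central nitrogen of the azide and N7 its terminal one. On the other partner, C3 bears a sulfur atom through a double bond, and N6 bears a phenyl ring. What has to happen here? N5-C3 forms and N7-N6 forms, and the product as drawn holds a five-membered ring with the sulfur on C3 and the phenyl ring on N6. N5-N4 drops to a single bond, and so does C3-N6.

As drawn, from left to right, this step is a 1,3-dipolar cycloaddition of an organic azide to an isothiocyanate. This way round at the carbon-nitrogen double bond is one of several ways in which these two partners could add: at either double bond of the isothiocyanate group, and either way round at each; calculation alone does not settle which way such partners take in an experiment.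

Where do the structures come from? The saddle point and the minima on both sides were optimised at B3LYP-D3(BJ)/def2-SVP in the gas phase, and every other level in this case is a single point on those structures. At the saddle point, the reacting atoms form a ring of five atoms. Now two questions are open for you. How high does the step stand above the separated molecules, and what does going to another level do to that number? Unless something else is named, an energy here is an electronic energy at B3LYP-D3(BJ)/def2-SVP in the gas phase and a barrier is counted from the separated molecules.

Let us take the shifts before the barriers. What happens when you go to the first of the other levels? With B3LYP-D3(BJ)/def2-SVP as the reference, B3LYP/6-31G(d)//B3LYP-D3(BJ)/def2-SVP gives a barrier, counted from the separated molecules, that is 8.6 kcal/mol higher, in electronic energy in the gas phase. What does the dispersion term do on its own? At B3LYP-D3(BJ)/def2-SVP, in electronic energy, the D3(BJ) dispersion term lowers the barrier, counted from the separated molecules, by 7.9 kcal/mol. Now keep that term and change the basis set. With B3LYP-D3(BJ)/def2-SVP as the reference, B3LYP-D3(BJ)/def2-TZVP//B3LYP-D3(BJ)/def2-SVP gives a barrier, counted from the separated molecules, that is 5.5 kcal/mol higher, in electronic energy in the gas phase. And with another functional on the basis set of the geometry's own level? With B3LYP-D3(BJ)/def2-SVP as the reference, ωB97X-D/def2-SVP//B3LYP-D3(BJ)/def2-SVP gives a barrier, counted from the separated molecules, that is 2.0 kcal/mol higher, in electronic energy in the gas phase.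

So what are the barriers themselves? Keeping the structures of the saddle point and of the minima on both sides as B3LYP-D3(BJ)/def2-SVP gave them, the barrier in electronic energy above the separated molecules in the gas phase is 16.2 kcal/mol at B3LYP-D3(BJ)/def2-SVP, 24.8 kcal/mol at B3LYP/6-31G(d), 24.1 kcal/mol at B3LYP/def2-SVP, 21.7 kcal/mol at B3LYP-D3(BJ)/def2-TZVP and 18.2 kcal/mol at ωB97X-D/def2-SVP.

Now look at the two ends of the step, the separated reactants and the product. The reference for you here is a -29.5 kcal/mol reaction energy at B3LYP-D3(BJ)/def2-SVP in the gas phase, in electronic energy, between the separate, relaxed molecules of the two sides. Beside it stands a -20.6 kcal/mol reaction energy at B3LYP/6-31G(d)//B3LYP-D3(BJ)/def2-SVP in the gas phase, in electronic energy, between the separate, relaxed molecules of the two sides. Next to that, you have a -20.0 kcal/mol reaction energy at B3LYP/def2-SVP//B3LYP-D3(BJ)/def2-SVP in the gas phase, in electronic energy, between the separate, relaxed molecules of the two sides. The calculation with the dispersion term and the other basis set gives a -21.8 kcal/mol reaction energy at B3LYP-D3(BJ)/def2-TZVP//B3LYP-D3(BJ)/def2-SVP in the gas phase, in electronic energy, between the separate, relaxed molecules of the two sides. The remaining level gives a -36.3 kcal/mol reaction energy at ωB97X-D/def2-SVP//B3LYP-D3(BJ)/def2-SVP in the gas phase, in electronic energy, between the separate, relaxed molecules of the two sides.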